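In this step between two small molecules, which bonds change, and what margin belongs on the barrier of a further step of the same kind?

Begin with the groups around the reacting atoms in `C[C:1](C)=[CH2:3].CN(N)[CH:7](C)[NH2:4]>>[H]/[N:4]=[C:7](\C)N(C)N.C[CH:1](C)[CH3:3]`: two methyl groups sit on C1, two hydrogens sit on C3, and C7 bears a methyl group, H7, N4 and a further nitrogen that carries a methyl group and an amino group of its own. Two carbon-hydrogen bonds form, a carbon-hydrogen bond breaks, a hydrogen-nitrogen bond breaks, a carbon-nitrogen single bond becomes a double bond and a carbon-carbon double bond becomes a single bond: this step and the other members of its class, steps that start from two molecules, taken from a public data set and computed anew, share this pattern of bonds. Of a structure only the changing bonds, and which of them have an atom in common, decide on membership; 10 non-hydrogen atoms is the largest member's size.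

Now take the two molecules in turn. The first, `[CH2:3]=[C:1](C)C`, is isobutene, and C1-C3 is its double bond, with C1 as the substituted end and C3 as the methylene end. The second, `C[CH:7]([NH2:4])N(C)N`, has only single bonds, and its reacting part is the link between C7 and N4, an amino nitrogen with two hydrogens, one of them H4. Each molecule brings two reacting heavy atoms, and the two hydrogens H7 and H4 stand between them.

H7-C7 breaks and C1-H7 forms. H4-N4 breaks and C3-H4 forms. C1-C3 drops to a single bond, and C7-N4 rises to a double bond. At the saddle point, the reacting atoms form a ring of six atoms: C1, H7, C7, N4, H4 and C3.

The alkene ends up as isobutane, `C[CH:1](C)[CH3:3]`, with H7 new on C1 and H4 new on C3, now a methyl group. The other product, `[H]/[N:4]=[C:7](\C)N(C)N`, has a new double bond between C7 and N4: C7 now bears no hydrogen, and N4 bears one.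

In this class two molecules meet at the saddle point; its barriers here are measured from the separated molecules, at B3LYP-D3(BJ)/def2-SVP, gas phase, on that level's own geometries and harmonic frequencies. At absolute zero the vibrations still hold energy, the zero-point energy; its change up to the saddle point corrects the electronic barrier. For this step the calculation gives 31.9 kcal/mol in electronic energy and 28.5 kcal/mol with zero-point energy: its correction is -3.4 kcal/mol. -3.2 kcal/mol is the median correction over 51 of the class's steps, and -3.7 kcal/mol to -2.8 kcal/mol holds four in five of them; the step told here lies inside that range. An estimate for a further step of the class: its electronic barrier with 3.2 kcal/mol taken off, give or take 0.5 kcal/mol; at least four counted steps in five bear that out. On this step the rule predicts 28.7 kcal/mol, the calculation finds 28.5 kcal/mol, 0.2 kcal/mol away, inside the margin. On the same geometries the more reliable ωB97M-V/def2-TZVP gives this step an electronic barrier of 43.5 kcal/mol.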